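Begin with what the ring in `COc1ccc([C@H:5]2[N:6]=[C:7](OC)[CH2:9]2)cc1` carries. It has four members: C5, N6, C7 and C9. C5 bears one hydrogen and an aryl ring with a methoxy group para to the point of attachment. C7 bears a methoxy group of its own and is drawn double to N6. C9 is a methylene carbon lying between C7 and C5, and N6 bears no substituent. So the aryl ring stands on one end of the C9-C5 bond, and the methoxy group stands on the neighbour of its other end.

The step as drawn is `COc1ccc([C@H:5]2[N:6]=[C:7](OC)[CH2:9]2)cc1>>COc1ccc(/[CH:5]=[N:6]\[C:7](OC)=[CH2:9])cc1`. As drawn, from left to right, this step is a four-electron ring opening of a 1-azetine.

One bond breaks, C9-C5, and none forms. In the drawing, N6-C5 rises to a double bond, C9-C7 rises to a double bond and C7-N6 drops to a single bond. What has to be known here? How stretched is the breaking bond at the saddle point? How far have the other ring bonds moved by then? Does charge gather at either end of the breaking bond?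

The bond orders are of Wiberg's kind, in the IAO basis and the charges are IAO charges, at B3LYP-D3(BJ)/def2-SVP. Take the stretch to begin with: the optimised structures have C9-C5 at 1.57 Å at the reactant end of the path and C9-C5 at 2.23 Å at the transition state. That saddle point also shows a C9-C5 bond order of 0.49. C9-C5 has covered 51% of the way to its product bond order. And the other ring bonds? The same structure carries a C9-C7 bond order of 1.26, an N6-C5 bond order of 1.29 and a C7-N6 bond order of 1.47. Where does this point lie between the two ends? The transition state is central, and the path runs in one stage.

Now the charge at the two ends of the breaking bond. At the methylene end, the calculation has C9 with a charge of -0.30 e at the reactant end of the path and C9 with a charge of -0.40 e at the transition state. At the end bearing the aryl ring, the computed values are C5 with a charge of 0.02 e at the reactant end of the path and C5 with a charge of 0.08 e at the transition state.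

Only now does an energy come in. What follows is free energy (harmonic, 1 atm) at PBE0-D3(BJ)/def2-TZVP on geometries from B3LYP-D3(BJ)/def2-SVP in the gas phase wherever nothing else is named, with each barrier counted from the reactant at its lowest located minimum. How high is the barrier, and how much does the answer depend on the method? The barrier in free energy (harmonic, 1 atm) above the reactant at its lowest located minimum in the gas phase, always with the saddle point and the minima on both sides as optimised at B3LYP-D3(BJ)/def2-SVP, comes to 34.5 kcal/mol at B3LYP-D3(BJ)/def2-SVP, 35.0 kcal/mol at B3LYP-D3(BJ)/6-31G(d), 41.5 kcal/mol at ωB97X-D/6-311+G(d,p), 42.1 kcal/mol at ωB97X-D/def2-SVP and 37.9 kcal/mol at PBE0-D3(BJ)/def2-TZVP.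

Does a continuum medium move that barrier? Going from the gas phase to the SMD (solvation model based on density) continuum model of acetonitrile at B3LYP-D3(BJ)/def2-SVP, in electronic energy, moves the barrier, counted from the reactant at its lowest located minimum, by 0.9 kcal/mol, which counts as about the same. For the second medium, going from the gas phase to the SMD (solvation model based on density) continuum model of toluene at B3LYP-D3(BJ)/def2-SVP, in electronic energy, raises the barrier, counted from the reactant at its lowest located minimum, by 1.1 kcal/mol.

Where does the step end? It closes with a reaction energy of 5.6 kcal/mol in free energy (harmonic, 1 atm) between the separate, relaxed molecules of the two sides at PBE0-D3(BJ)/def2-TZVP//B3LYP-D3(BJ)/def2-SVP in the gas phase.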